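`FC(c1c[c:8]([Cl:3])[c:12]([c:5](c1)[Cl:4])-[n:7]1[c:6]([cH:1]n[n:9]1)[CH2:10][CH2:2]CCC)(F)F`

A: The part that moves is N7-C12, the bond from a nitrogen of the triazole to a carbon of the six-membered aryl ring, which has a trifluoromethyl group opposite C12. The triazole also carries a pentyl chain, attached through C10. Here is the molecule: `FC(c1c[c:8]([Cl:3])[c:12]([c:5](c1)[Cl:4])-[n:7]1[c:6]([cH:1]n[n:9]1)[CH2:10][CH2:2]CCC)(F)F`

B: What kind of motion turns about that bond?

A: The motion is a rotation around the bond between two aromatic rings, through the flat form.

B: Which atoms flank the bond?

A: Around N7-C12, C5 bears a chlorine, C8 bears a chlorine, C6 bears a methylene carbon and N9 is bare. Going through the plane brings C6 past C8 and N9 past C5.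

B: Where do the geometries come from?

A: The energies and coordinates were computed with a neural network potential, OrbMol v2.

B: The forecaster, seeing only the drawing and the motion, found no strong reason for the rings to stay flat, as the electron-poor aryl ring gained little from overlap with the triazole. It therefore placed the start close to perpendicular, tilted a little by the unequal sides and by weak contact between chain and aryl ring. In the flat form, it judged, C10 and its hydrogens pressed against Cl3 in the dominant clash, while N9 faced Cl4 with less bulk but a real electrostatic cost. It reasoned that the five-membered ring splayed its substituents outward and relieved those contacts. It also let the system relax by bending the exocyclic bonds, and let the chain turn C2 away from the plane, leaving only C10 and H10 in the contact. It settled on a substantial barrier, though one below that of a fully locked biaryl.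

A: The potential aims to copy ωB97M-V in def2-TZVPD.

B: How far do the rings turn?

A: The twist of one ring against the other goes from about 70° at the start to 5° in the transition structure and to about 70° at the end. The forecast of 84° for the twist at the start was about 14° too wide.

B: What happens at the bond itself?

A: N7-C12 goes from 1.41 Å at the start to 1.44 Å in the transition state and to 1.41 Å at the end. At the transition state the torsion C6-N7-C12-C5 comes to -179°.

B: And the contacts?

A: At the transition state, where C6 meets C8, H10···Cl3 is down to 2.49 Å. Where N9 passes C5, N9···Cl4 closes to 2.70 Å at the saddle.

B: Does the chain take part?

A: C10-C6 turns as well on the way. The torsion C2-C10-C6-C1 is -10° in the transition structure.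

B: What scale do the energies use?

A: Values are gas-phase electronic energy, counted from the starting minimum. The turn costs a climb of 32.9 kcal/mol to the saddle point. A single initial conformer lies behind the barrier.

B: Where does the path finish?

A: The end lies at 0.1 kcal/mol against the start, which counts as level.

B: How did the forecast of the barrier fare?

A: On the barrier the forecaster said 20.0 kcal/mol, which is 12.9 kcal/mol too low.

B: What about turning the other way?

A: A turn in the opposite sense is equivalent in the drawing, as one ring is symmetric about the axis, and was not computed.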